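`ClC(=C\c1ccccc1)/[CH:1]=[CH:6]\[CH:7]=[CH:9]/[CH3:2]`

Notes to self on this step. C2 is a methyl carbon sitting on C9. C9 is double-bonded to C7, C7 is singly joined to C6, and C6 is double-bonded to C1. C1 carries the arm: the carbon next to it holds the chlorine and is double-bonded to a carbon bearing a phenyl ring. H2 is one of the three methyl hydrogens on C2. The step as drawn: `ClC(=C\c1ccccc1)/[CH:1]=[CH:6]\[CH:7]=[CH:9]/[CH3:2]>>Cl/C(=C\c1ccccc1)[CH2:1]/[CH:6]=[CH:7]\[CH:9]=[CH2:2]`

The step drawn here, read from left to right, is a [1,5]-sigmatropic hydrogen shift.

Reading the drawing, H2-C2 breaks and H2-C1 forms. C2-C9 and C7-C6 each rise to a double bond, while C9-C7 and C6-C1 each drop to a single bond. C1 becomes saturated and C2 becomes a methylene end.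

The forecaster reasoned that the arm on C1 would lose its conjugation with the diene once C1 became saturated. That loss should place the product above the reactant in energy. That cost should push the transition state toward the product side and make it late. The forecaster argued that the cyclic shift should keep the two bonds to H2 changing in concert. The forecaster expected a single concerted stage. It reasoned that H2 must bridge two carbons along a long arc, and that the lost conjugation should add to the barrier.

Now the path itself, from the reactant end. The level is B3LYP-D3(BJ)/def2-SVP in the gas phase and the energies are given in electronic energy, unless something else is named; a barrier is counted from the minimum at the reactant end of the path. By bond order is meant the Wiberg bond order in the IAO basis.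

Look at H2 and its two carbons, C2 and C1: at 9% of the stretch of the path in which the bonds change the electronic energy at B3LYP-D3(BJ)/def2-SVP in the gas phase is 18.4 kcal/mol above the minimum at the reactant end of the path, with H2-C1 at 2.01 Å (bond order 0.06), H2-C2 at 1.11 Å (0.88).

Where does the transition state lie? The transition state lies at 52% of the stretch of the path in which the bonds change. The blind forecast that the transition state would be late does not hold: judged by how far the bond changes have come at the transition state, 50% on average (under 40% early, over 60% late), the transition state is central; the per cent of the stretch says where it lies on the way, which is another measure.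

Do the two bonds to H2 change together or one after the other? The blind forecast that the two bonds would change together along the path holds: along the path H2-C2 and H2-C1 change together.

Next, the shape of the path: the forecast that the path would run in one stage holds: the path runs in one stage.

How high is the barrier? The calculation gives a 38.2 kcal/mol barrier in electronic energy above the minimum at the reactant end of the path at ωB97M-V/def2-TZVP//B3LYP-D3(BJ)/def2-SVP in the gas phase. Beside it stands a 35.3 kcal/mol barrier in electronic energy above the minimum at the reactant end of the path at B3LYP-D3(BJ)/def2-SVP in the gas phase. The blind forecast of 37.0 kcal/mol for the barrier in electronic energy above the minimum at the reactant end of the path at B3LYP-D3(BJ)/def2-SVP in the gas phase came out 1.7 kcal/mol too high, which counts as a hit.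

Now H2-C1 and H2-C2 again: at 74% of the stretch of the path in which the bonds change the electronic energy at B3LYP-D3(BJ)/def2-SVP in the gas phase is 25.7 kcal/mol above the minimum at the reactant end of the path, with H2-C1 at 1.15 Å (bond order 0.77), H2-C2 at 1.77 Å (0.13). At 74% of that stretch the path is not yet at its end: the energy there lies 21.3 kcal/mol above the minimum at the product end of the path. The step carries a reaction energy of 4.4 kcal/mol in electronic energy between the minima at the two ends of the path at B3LYP-D3(BJ)/def2-SVP in the gas phase.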